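`C[N:2](C)Cc1cc(F)cc(F)c1.N#C[CH2:8][Br:4]`

The nitrogen N2 of `CN(C)Cc1cc(F)cc(F)c1` bears two methyl groups and a benzyl group, and the ring of that benzyl group carries two fluorine atoms. The carbon C8 of `N#C[CH2:8][Br:4]` is a methylene group that bears the bromine Br4 and a cyano group. The step as drawn is `C[N:2](C)Cc1cc(F)cc(F)c1.N#C[CH2:8][Br:4]>>C[N+:2](C)(Cc1cc(F)cc(F)c1)[CH2:8]C#N.[Br-:4]`. Two bonds change: N2-C8 forms and C8-Br4 breaks. On the right-hand side N2 bears a positive formal charge and Br4 stands alone as bromide. The step drawn here, read from left to right, is a Menshutkin reaction (an amine with an alkyl halide).

Two quantities can be estimated from these structures before any energy is consulted. The forecaster judged that the cyano group next to C8 would activate that carbon and that bromide would leave readily. It reasoned that the fluorine atoms would lower the energy of the nitrogen lone pair only weakly. The amine should keep the nucleophilicity of an ordinary tertiary amine. It concluded that these features would ease the attack on C8. The forecaster expected the formation of the ions to be favourable in a polar medium because they would be well solvated. It argued that breaking the carbon-bromine bond would cost energy. It also argued that the new alkyl group on nitrogen would slightly weaken the new carbon-nitrogen bond. It thought that the fluorinated amine would temper the energy release further. The forecaster concluded that the step should run downhill once those costs were paid.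

For the energies that now enter, barriers are counted from the separated molecules; the geometries were optimised in that medium too; unless something else is named they are given in electronic energy, in a conductor-like polarizable continuum model of acetonitrile, at ωB97M-V/def2-TZVP//B3LYP-D3(BJ)/ma-def2-SVP (with p functions on hydrogen). The saddle point of the step stands at a barrier in electronic energy above the separated molecules at ωB97M-V/def2-TZVP//B3LYP-D3(BJ)/ma-def2-SVP (with p functions on hydrogen) in a conductor-like polarizable continuum model of acetonitrile that comes to 12.0 kcal/mol. On the height of this saddle point, the blind forecast of 16.0 kcal/mol for the barrier in electronic energy above the separated molecules at ωB97M-V/def2-TZVP//B3LYP-D3(BJ)/ma-def2-SVP (with p functions on hydrogen) in a conductor-like polarizable continuum model of acetonitrile came out 4.0 kcal/mol too high.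

The same saddle point can be quoted in several kinds of energy, and each kind deserves its own entry. Zero-point energy comes in next, and the saddle point then stands at a barrier in electronic energy with zero-point energy above the separated molecules at ωB97M-V/def2-TZVP//B3LYP-D3(BJ)/ma-def2-SVP (with p functions on hydrogen) in a conductor-like polarizable continuum model of acetonitrile that comes to 13.5 kcal/mol. Enthalpy is the following kind, with a barrier in enthalpy above the separated molecules at ωB97M-V/def2-TZVP//B3LYP-D3(BJ)/ma-def2-SVP (with p functions on hydrogen) in a conductor-like polarizable continuum model of acetonitrile that comes to 13.5 kcal/mol. The harmonic free energy brings a barrier in free energy (harmonic, 1 atm) above the separated molecules at ωB97M-V/def2-TZVP//B3LYP-D3(BJ)/ma-def2-SVP (with p functions on hydrogen) in a conductor-like polarizable continuum model of acetonitrile that comes to 25.8 kcal/mol. The treatment of low modes is the next choice, and it gives a barrier in free energy (low modes after Grimme, 1 atm) above the separated molecules at ωB97M-V/def2-TZVP//B3LYP-D3(BJ)/ma-def2-SVP (with p functions on hydrogen) in a conductor-like polarizable continuum model of acetonitrile that comes to 26.9 kcal/mol.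

The standard state of a free energy for dissolved molecules is the reference concentration or pressure at which every species is taken to stand. With the other reference, the harmonic treatment gives a barrier in free energy (harmonic, 1 M) above the separated molecules at ωB97M-V/def2-TZVP//B3LYP-D3(BJ)/ma-def2-SVP (with p functions on hydrogen) in a conductor-like polarizable continuum model of acetonitrile that comes to 23.9 kcal/mol. The low-mode treatment then gives a barrier in free energy (low modes after Grimme, 1 M) above the separated molecules at ωB97M-V/def2-TZVP//B3LYP-D3(BJ)/ma-def2-SVP (with p functions on hydrogen) in a conductor-like polarizable continuum model of acetonitrile that comes to 25.0 kcal/mol.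

The count can also start elsewhere, and the distance between the two zeros needs a figure of its own. Counted from the complex of the two partners the barrier in electronic energy at B3LYP-D3(BJ)/ma-def2-SVP (with p functions on hydrogen) in a conductor-like polarizable continuum model of acetonitrile is 5.4 kcal/mol higher than counted from the separated molecules. One caution: in a basis of this size each partner borrows the other's basis functions once the two are close, which lowers the complex and the transition state by a few kcal/mol against the separated molecules (basis-set superposition). Counted this way, the calculation gives a barrier in electronic energy above the complex of the two partners at ωB97M-V/def2-TZVP//B3LYP-D3(BJ)/ma-def2-SVP (with p functions on hydrogen) in a conductor-like polarizable continuum model of acetonitrile that comes to 15.1 kcal/mol. The same zero, with the low-mode treatment, yields a barrier in free energy (low modes after Grimme, 1 M) above the complex of the two partners at ωB97M-V/def2-TZVP//B3LYP-D3(BJ)/ma-def2-SVP (with p functions on hydrogen) in a conductor-like polarizable continuum model of acetonitrile that comes to 16.4 kcal/mol.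

What remains is where the step leads. The path closes on a reaction energy in electronic energy between the minima at the two ends of the path at ωB97M-V/def2-TZVP//B3LYP-D3(BJ)/ma-def2-SVP (with p functions on hydrogen) in a conductor-like polarizable continuum model of acetonitrile that comes to -21.8 kcal/mol. The geometry level shows a reaction energy in electronic energy between the minima at the two ends of the path at B3LYP-D3(BJ)/ma-def2-SVP (with p functions on hydrogen) in a conductor-like polarizable continuum model of acetonitrile that comes to -23.0 kcal/mol. The calculation also yields a reaction energy in electronic energy between the separate, relaxed molecules of the two sides at ωB97M-V/def2-TZVP//B3LYP-D3(BJ)/ma-def2-SVP (with p functions on hydrogen) in a conductor-like polarizable continuum model of acetonitrile that comes to -18.1 kcal/mol. The blind forecast of -10.0 kcal/mol for the reaction energy in electronic energy between the separate, relaxed molecules of the two sides at ωB97M-V/def2-TZVP//B3LYP-D3(BJ)/ma-def2-SVP (with p functions on hydrogen) in a conductor-like polarizable continuum model of acetonitrile came out 8.1 kcal/mol too high.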